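Student: In `CO[Si:4]C.Fc1ccc([SiH3:7])cc1>>CO[Si@H:4](C)[SiH2:7]c1ccc(F)cc1`, what has to change, and how does the path get there?

Tutor: Begin with the bonds. Si4-Si7 forms, Si4-H7 forms, and Si7-H7 breaks. The step drawn here, read from left to right, is an insertion of a silylene into the Si-H bond of a hydrosilane. Partner A is `CO[Si:4]C`, which bears Si4, and partner B is `Fc1ccc([SiH3:7])cc1`, which bears H7 and Si7.

Now look at what surrounds the reacting atoms. Si4 carries a methoxy group and a methyl group, and those are its only two bonds as drawn. Si7 carries a fluorophenyl ring and three hydrogens, and H7 is one of those three. On the right of the arrow, Si4 holds four bonds: to the methoxy oxygen, to the methyl carbon, to the former H7 and to Si7. Si7 keeps its ring and its two remaining hydrogens.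

That leaves some open questions. Does the path pause on the way, or does it pass straight through? Which partner gives electrons? How far has each bond come at the saddle point? And how high is the climb?

Take the path itself. The path runs in one stage.

Next come the electrons. Each partner can offer its highest filled orbital to the lowest empty orbital of the other, which makes two pairings to compare. The gap from the HOMO of partner B to the LUMO of partner A at B3LYP-D3(BJ)/def2-SVP, 5.4 eV, is larger than the gap from the HOMO of partner A to the LUMO of partner B at B3LYP-D3(BJ)/def2-SVP, 5.1 eV. For the flow of charge, one definition is needed. By bond order is meant the Wiberg bond order in the IAO basis, by charge the IAO charge, at B3LYP-D3(BJ)/def2-SVP. Partner A has given up 0.04 e of charge at the transition state, and partner B has taken up 0.04 e of charge at the transition state.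

Now the geometry of the saddle point. The optimised structure has 2.44 Å for Si4-Si7 and 1.82 Å for Si4-H7 and 1.67 Å for Si7-H7 at the transition state, and it carries a single imaginary frequency of 284i cm-1. The bond that breaks sets out from Si7-H7 measuring 1.50 Å at the reactant end of the path. At the other end of the path stand Si4-Si7 measuring 2.36 Å at the product end of the path and Si4-H7 measuring 1.50 Å.

How far has each bond come in terms of bond order? In the calculation, Si4-Si7 has made 69% of its change in bond order at the transition state, while Si4-H7 has made 49% of its change in bond order and Si7-H7 has made 50% of its change in bond order. Comparing the silicon-silicon bond with the other two, at the transition state, Si4-H7 is less advanced than Si4-Si7, and Si4-Si7 is further along than Si7-H7 at the transition state. Where does this place the saddle point between the two ends? The saddle point is central, with a synchronicity of 0.88 at the transition state.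

Only now comes the climb. Unless something else is named, barriers are counted from the complex of the two partners and given in electronic energy, in the gas phase, at PBE0-D3(BJ)/def2-TZVP//B3LYP-D3(BJ)/def2-SVP. The calculation gives a barrier that comes to 6.7 kcal/mol above the complex of the two partners, in electronic energy at PBE0-D3(BJ)/def2-TZVP//B3LYP-D3(BJ)/def2-SVP in the gas phase.

And where does the step end? The path closes with a -40.2 kcal/mol reaction energy between the minima at the two ends of the path, in electronic energy at PBE0-D3(BJ)/def2-TZVP//B3LYP-D3(BJ)/def2-SVP in the gas phase.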